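How do I read this ring closure from its structures, and how high is its barrier?

Start with the drawing, `CC(=O)[N-:8]/[N+:9](C)=[N:5]/C.COC[CH:4]=[CH2:2]>>COC[C@H:4]1[N:5](C)[N:9](C)[N:8](C(C)=O)[CH2:2]1`. The first partner is a chain of three nitrogens. N8 at one end carries an acetyl group and the formal negative charge. N9 in the middle carries a methyl group and the formal positive charge. N5 at the other end carries a methyl group of its own and is joined to N9 by a double bond. The second partner is an alkene with two unlike ends: C2 is a terminal methylene end, while C4 bears one hydrogen and a methoxymethyl group. The ether oxygen stands one carbon away from C4.

Now follow the atoms across the arrow. Both ends of the nitrogen chain find a carbon of the alkene: N5 is bonded to C4 in the product, and N8 to C2. So the acetyl-bearing nitrogen sits on the methylene end, and the methyl-bearing end nitrogen sits on the carbon with the side chain. N5-C4 forms and N8-C2 forms, which makes two new bonds. N5-N9 drops to a single bond, and C4-C2 drops to a single bond. No atom leaves either partner, and the acetyl group, both methyl groups and the ether side chain come through as drawn. The first partner has a plus and a minus on neighbouring nitrogens, and the product has no formal charges at all. The product is a saturated five-membered ring of three nitrogens in a row and two carbons, with a stereocentre at the carbon bearing the side chain. All of this happens in one step, and its saddle point has the exo shape.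

Energies are electronic, at B3LYP-D3(BJ)/def2-SVP; the barrier is counted from the complex of the two partners; each number in a solvent rests on single points at the gas-phase geometries and is set against the gas phase; 0.5 kcal/mol or less counts as about the same. The calculation gives this step a barrier of 11.1 kcal/mol in the gas phase. For acetonitrile, the conductor-like model raises the barrier by 2.7 kcal/mol; SMD raises it by 2.7 kcal/mol. For toluene, the conductor-like model raises the barrier by 1.5 kcal/mol; SMD raises it by 0.8 kcal/mol. In the conductor-like model the barrier comes out 1.2 kcal/mol higher in acetonitrile than in toluene. The charges are IAO charges. The labelled atoms are N8, N9 and N5 of the nitrogen chain and C4 and C2 of the alkene, and at them N5-C4 and N8-C2 form while N5-N9 and C4-C2 drop to single bonds. Signs aside, the labelled atoms bear 0.28 e less charge at the transition state than at the reactant end of the path. Take 100 steps computed alike whose labelled atoms bear over 0.10 e less charge, signs aside, at the transition state: acetonitrile in the conductor-like model lowers the barrier in 31 of them, leaves it about the same in 35 and raises it in 34; this step is among the 34 with the higher barrier; in SMD acetonitrile raises this step's barrier.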